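The ring in which the bonds change has five atoms at the saddle point of this step: `O=S(=O)(c1ccccc1)[CH:6]=[N+:1]=[N-:3].N#CC[C:9]#[CH:5]>>N#CC[C:9]1=[CH:5][N:3]=[N:1][C@H:6]1S(=O)(=O)c1ccccc1`. Three of them, C6, N1 and N3, come from `[N-:3]=[N+:1]=[CH:6]S(=O)(=O)c1ccccc1`, and two, C9 and C5, come from `[CH:5]#[C:9]CC#N`. C6 bears the phenylsulfonyl group and one hydrogen, C9 bears the cyanomethyl group, and C5 is the alkyne end with its hydrogen.

Which bonds must change? Two new bonds appear in the product: C6-C9 forms, and N3-C5 forms. C6-N1 drops to a single bond. C9-C5, a triple bond in the alkyne, is a double bond in the drawn product. The step drawn here, read from left to right, is a 1,3-dipolar cycloaddition of a diazo compound to an alkyne.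

Where do the structures come from? The saddle point and the minima on both sides were optimised at B3LYP-D3(BJ)/def2-SVP in gas phase, and each further level below is a single point on those geometries. What remains open is how high the barrier is, and how far the number differs from level to level.

Energies are given in electronic energy at B3LYP-D3(BJ)/def2-SVP in the gas phase, unless something else is named, and a barrier is counted from the separated molecules. The calculation gives a barrier of 9.0 kcal/mol in electronic energy above the separated molecules at B3LYP-D3(BJ)/def2-SVP in the gas phase. For the step as a whole it arrives at a reaction energy in electronic energy between the separate, relaxed molecules of the two sides at B3LYP-D3(BJ)/def2-SVP in the gas phase that comes to -60.8 kcal/mol.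

What remains when the dispersion term is left out of this level? This single point yields a barrier of 20.8 kcal/mol in electronic energy above the separated molecules at B3LYP/def2-SVP//B3LYP-D3(BJ)/def2-SVP in the gas phase. The two sides of the step stand apart by a reaction energy in electronic energy between the separate, relaxed molecules of the two sides at B3LYP/def2-SVP//B3LYP-D3(BJ)/def2-SVP in the gas phase that comes to -50.3 kcal/mol. And the term itself? At B3LYP-D3(BJ)/def2-SVP, in electronic energy, the D3(BJ) dispersion term lowers the barrier, counted from the separated molecules, by 11.9 kcal/mol.

What does B3LYP-D3(BJ)/6-31G(d) give, with the basis set as the one difference from the geometry's own level? Its single point carries a barrier of 7.7 kcal/mol in electronic energy above the separated molecules at B3LYP-D3(BJ)/6-31G(d)//B3LYP-D3(BJ)/def2-SVP in the gas phase. Beside this barrier stands a reaction energy in electronic energy between the separate, relaxed molecules of the two sides at B3LYP-D3(BJ)/6-31G(d)//B3LYP-D3(BJ)/def2-SVP in the gas phase that comes to -63.5 kcal/mol. The shift can be stated directly: set against B3LYP-D3(BJ)/def2-SVP, B3LYP-D3(BJ)/6-31G(d)//B3LYP-D3(BJ)/def2-SVP lowers the barrier, counted from the separated molecules, by 1.2 kcal/mol, both in electronic energy in the gas phase.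

What does another functional give, taken with two basis sets, ωB97X-D/6-311+G(d,p) and then ωB97X-D/def2-TZVP? The one named first yields a barrier of 14.5 kcal/mol in electronic energy above the separated molecules at ωB97X-D/6-311+G(d,p)//B3LYP-D3(BJ)/def2-SVP in the gas phase. For the two sides it has a reaction energy in electronic energy between the separate, relaxed molecules of the two sides at ωB97X-D/6-311+G(d,p)//B3LYP-D3(BJ)/def2-SVP in the gas phase that comes to -61.2 kcal/mol. Set against B3LYP-D3(BJ)/def2-SVP, ωB97X-D/6-311+G(d,p)//B3LYP-D3(BJ)/def2-SVP raises the barrier, counted from the separated molecules, by 5.5 kcal/mol, both in electronic energy in the gas phase.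

The remaining single point yields a barrier of 18.3 kcal/mol in electronic energy above the separated molecules at ωB97X-D/def2-TZVP//B3LYP-D3(BJ)/def2-SVP in the gas phase. Its two sides stand apart by a reaction energy in electronic energy between the separate, relaxed molecules of the two sides at ωB97X-D/def2-TZVP//B3LYP-D3(BJ)/def2-SVP in the gas phase that comes to -56.8 kcal/mol. Set against B3LYP-D3(BJ)/def2-SVP, ωB97X-D/def2-TZVP//B3LYP-D3(BJ)/def2-SVP raises the barrier, counted from the separated molecules, by 9.4 kcal/mol, both in electronic energy in the gas phase.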